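`[H]/N=[CH:9]\[C:7](N)=[CH:1]/C`

Which bonds have to be made and broken among C1, C7, C9 and H9 in `[H]/N=[CH:9]\[C:7](N)=[CH:1]/C>>[H]/N=[C:9]1\[CH:7](N)[CH:1]1C`? The steps classed with this one are steps that start from one molecule, taken from a public data set and computed anew; they share one pattern of bonds with it: a carbon-carbon bond forms, a carbon-hydrogen bond forms, a carbon-hydrogen bond breaks and a carbon-carbon double bond becomes a single bond. Membership goes by the changing bonds and by which of them share an atom, not by what else the molecule bears; the largest member has 9 non-hydrogen atoms.

What does the reactant contain? It is an open chain of four carbon atoms with two nitrogen groups. C9 stands at one end of the chain and carries H9 and a double bond to a nitrogen that bears one hydrogen, which makes an imine group. C7, the next carbon, carries an amino group and a double bond to C1. C1 carries one hydrogen and a methyl group.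

Which bonds change? C9-H9 breaks and C7-H9 forms, which takes H9 from C9 to C7. In the same step C9-C1 forms, and C7-C1 drops to a single bond. At the saddle point the reacting atoms form a ring of four atoms.

What is new in the product? The new C9-C1 bond closes a three-membered carbon ring made up of C1, C7 and C9. In that ring C9 bears the double bond to nitrogen, C7 bears the amino group and the former H9, and C1 bears the methyl group and one hydrogen.

In this class one molecule passes through the saddle point; its barriers here are measured from the minimum at the reactant end of the path, at B3LYP-D3(BJ)/def2-SVP, on that level's own geometries and harmonic frequencies, the gas ideal at 1 atm, 298.15 K. From electronic to Gibbs free energy a barrier adds three changes: zero-point energy, thermal enthalpy, and entropy times minus the temperature. This step's barrier is 90.1 kcal/mol in electronic energy and 86.5 kcal/mol in free energy: a correction of -3.6 kcal/mol. The class is counted over 53 steps: their median correction is -3.0 kcal/mol, and four in five of them fall between -4.1 kcal/mol and -1.1 kcal/mol; the step told here lies inside that range. On a further step of the class take 3.0 kcal/mol off the electronic barrier and keep a margin of 1.9 kcal/mol: that held in at least four of five counted steps. 90.1 kcal/mol less 3.0 kcal/mol leaves 87.1 kcal/mol; computed: 86.5 kcal/mol; the gap, 0.6 kcal/mol, lies inside the margin.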